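What does this step do to its atoms, and how high is its barrier?

Let us begin with the groups on the reacting atoms in the drawing: `CC[C:1]#[N+:7][CH2-:6].COC(=O)C[C:9]#[C:4]C>>CC[C:1]1=[N:7][CH2:6][C:9](CC(=O)OC)=[C:4]1C`. The step drawn here, read from left to right, is a 1,3-dipolar cycloaddition of a nitrile ylide to an alkyne.

In the ylide `[CH2-:6][N+:7]#[C:1]CC`, C1 carries an ethyl group and a triple bond to N7, and N7 is bonded to C6, a methylene end. N7 bears the formal positive charge and C6 the formal negative charge. The alkyne `C[C:4]#[C:9]CC(=O)OC` has its triple bond between C4 and C9. C4 carries a methyl group, and C9 carries a methylene group that links it to a methyl ester group.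

Now pair up the ends of the two molecules. C1 meets C4, and C1-C4 forms. C6 meets C9, and C6-C9 forms. C4-C9, a triple bond in the alkyne, is a double bond in the product `CC[C:1]1=[N:7][CH2:6][C:9](CC(=O)OC)=[C:4]1C`. The triple bond at N7 is drawn as a double bond there, and neither formal charge remains. The product is a five-membered ring with one nitrogen.

The level is B3LYP-D3(BJ)/def2-SVP throughout, and the kind of energy is electronic; the geometries are those optimised in the gas phase, and a solvent model enters by single-point energies on them; as its zero a barrier has the separated molecules. This step's barrier stands at 7.6 kcal/mol in the gas phase and at 8.7 kcal/mol in a conductor-like polarizable continuum model of toluene, a shift of +1.1 kcal/mol with the change of medium. Across the 305 steps counted in this class, the shift of the barrier has +1.0 kcal/mol as its median and +0.6 kcal/mol to +1.4 kcal/mol as the span of eight in ten; this step, itself counted, lies within that span. Turning to a further step of this class, the barrier in the gas phase plus 1.0 kcal/mol serves as the estimate of the one in the conductor-like model of toluene; that estimate has a margin of 0.4 kcal/mol (so far does the span reach from its median); the margin tells how well the one medium's barrier can stand in for the other's, nothing on the continuum model's accuracy. Worked through for this step, 7.6 kcal/mol plus 1.0 kcal/mol equals 8.6 kcal/mol; in the conductor-like model of toluene the calculation finds 8.7 kcal/mol; the two lie 0.1 kcal/mol apart, inside the margin; had nothing been added, 1.1 kcal/mol would lie between the two.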